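Start with the groups. Read them off the reaction as drawn: `COC[C@@H:5](C(C)C)[C:9](=O)[N:2]=[N+:6]=[N-:4]>>COC[C@@H:5](C(C)C)[N:2]=[C:9]=O.[N:6]#[N:4]`. What sits on C5? A hydrogen, a methoxymethyl group, an isopropyl group and the carbonyl carbon C9, and those four different neighbours make C5 a stereocentre as drawn. And what sits next to C5? C9 carries the carbonyl oxygen and, on its other side, N2, the start of a chain of three nitrogens: N2, N6 and N4. N2 is joined to N6 by a double bond, and N6 is joined to N4 by another. N6 bears the formal positive charge and N4 the formal negative one. The reactant, then, is an acyl azide, and its carbonyl group stands on a branched carbon. As drawn, from left to right, this step is a Curtius rearrangement.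

What do you find on the right-hand side? Two molecules. One is an isocyanate: C5 now holds N2, N2 is doubly bonded to C9, and C9 is still doubly bonded to its oxygen. The other is dinitrogen, made of N6 and N4, and the formal charges of the chain are gone.

Now count the changes, as you would in front of the board. Which bonds are new? One: C5-N2 forms. Which bonds are lost? Two: C5-C9 breaks, and N2-N6 breaks. Two further bonds stay in place and change their order: C9-N2 rises to a double bond, and N6-N4 becomes the triple bond of dinitrogen.

Where does C5 go? It moves from C9 to the neighbouring N2, and it takes its hydrogen, its methoxymethyl group and its isopropyl group along. Inside those groups, every bond stays as drawn. And what becomes of N2? On the left its partners are C9 and N6; on the right they are C9 and C5. Five atoms carry all of these changes: C5, C9, N2, N6 and N4.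

At B3LYP-D3(BJ)/def2-SVP in the gas phase: electronic energies, counted from the minimum at the reactant end of the path; a bond's progress is the share made of its change in Wiberg bond order between the path's two ends. The barrier comes to 33.2 kcal/mol, the reaction energy to -47.4 kcal/mol. The saddle point in numbers: C5-N2 2.19 Å (bond order 0.15), C5-C9 1.59 Å (bond order 0.77) and N2-N6 1.79 Å (bond order 0.49). 34%: so far, on the mean, the three forming and breaking bonds have come at the saddle point; over 165 steps of the class, computed alike, the median is 35%, and the middle eight tenths run from 33% to 36%: this step lies at the lower edge of that span. Cut in two at their median reaction energy, -47.7 kcal/mol, these steps part so: the more downhill half has its saddle points at a median of 35%, the other half at 35%: in this class the two halves do not part clearly; this step is of the less downhill half. Its class beside two others computed alike, in the order of their median reaction energies; each gives that median and the median of how far the bonds have come at the saddle points: this step's class, 165 steps: -47.7 kcal/mol, 35%; a [2+2] cycloaddition of a ketene with an alkene to a cyclobutanone, 53 steps: -28.4 kcal/mol, 41%; a [1,7]-sigmatropic hydrogen shift, 67 steps: -3.7 kcal/mol, 49%. With the geometries unchanged, a better level, ωB97M-V/def2-TZVP, gives this step a barrier of 25.7 kcal/mol and a reaction energy of -55.0 kcal/mol. At ωB97M-V/def2-TZVP the median reaction energy for this step's class would be about -56 kcal/mol in place of -47.7 kcal/mol.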